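`[CH2:2]=[N+:6]=[N-:7].COC[C:4]#[CH:8]>>COC[C:4]1=[CH:8][CH2:2][N:6]=[N:7]1`

`c1ccc([CH:2]=[N+:6]=[N-:7])cc1.COC[C:4]#[CH:8]>>COC[C:4]1=[CH:8][C@H:2](c2ccccc2)[N:6]=[N:7]1`

Read from left to right, both reactions drawn here are of one class: each is a 1,3-dipolar cycloaddition of a diazo compound to an alkyne.

Note to self: the alkyne is the same in both, methyl propargyl ether. Its triple bond is C8-C4, with C8 the terminal carbon carrying a hydrogen and C4 carrying the methoxymethyl group. The diazo unit is shared as well: C2 is double-bonded to N6 and N6 to N7, with the formal plus charge on N6 and the formal minus charge on N7. The diazo compound is diazomethane in the hydrogen member and phenyldiazomethane in the phenyl member. In both, two bonds form, C2-C8 and N7-C4, and no bond breaks outright. C2-N6 drops to a single bond, and C8-C4 drops to a double bond. The one group that differs sits on C2: the hydrogen member has a second hydrogen there, the phenyl member a phenyl ring. So the varied group stands directly on a reacting atom, one end of the new bond C2-C8. Each product is a neutral ring of five atoms, C4, C8, C2, N6 and N7, with the methoxymethyl group on C4. C2 is a ring methylene in the hydrogen member's product; in the phenyl member's product it is a stereocentre, drawn as one enantiomer.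

Both levels use one set of geometries, optimised at B3LYP-D3(BJ)/def2-SVP; every barrier below is an electronic energy in the gas phase; at 1.0 kcal/mol or less a gap counts as too close to call; the two barriers have the same kind of zero: the separated molecules. The hydrogen member's barrier stands at 15.9 kcal/mol and the phenyl member's at 17.5 kcal/mol at B3LYP/def2-SVP, a gap of 1.6 kcal/mol with the hydrogen member as the lower. For the hydrogen member the barrier at B3LYP-D3(BJ)/def2-SVP is 11.3 kcal/mol, for the phenyl member it is 11.2 kcal/mol; at 0.1 kcal/mol apart the two are too close to call. The barriers move by -4.6 kcal/mol for the hydrogen member and by -6.3 kcal/mol for the phenyl member between B3LYP/def2-SVP and B3LYP-D3(BJ)/def2-SVP; the gap, the phenyl member's barrier less the hydrogen member's, goes from +1.6 kcal/mol to -0.1 kcal/mol: a move of 1.7 kcal/mol. Taking the counted pairs of the class together, 560 pairs of 484 reactions, the median size of a barrier's move is 6.9 kcal/mol, that of a gap's move 0.7 kcal/mol; 1.8 kcal/mol or less is the move of eight gaps in ten; the order that is called at B3LYP/def2-SVP, in 401 pairs, stands at B3LYP-D3(BJ)/def2-SVP in 318, is turned round in 18 and is too close to call in 65; this pair is among those counted. If a further pair of this class is in question, carry the gap over from B3LYP/def2-SVP to B3LYP-D3(BJ)/def2-SVP unchanged and allow 1.8 kcal/mol, which covers eight cases of ten; a single barrier is another matter: its median move, 6.9 kcal/mol, is at least twice the gap's, 0.7 kcal/mol; these numbers are on the change of level alone, not on how true either level is. Here the gap moves by 1.7 kcal/mol, which is within the allowance of 1.8 kcal/mol; and the order that is called at B3LYP/def2-SVP cannot be called at B3LYP-D3(BJ)/def2-SVP.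

How often such an estimate holds was counted on some computed cases of the class; for further cases it may hold less often.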